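Here is the problem I have in front of me. The reaction is `C[O:6][CH2:4]C[CH2:3]N>>N[CH:3]1C[CH2:4]1.C[OH:6]`. How high is the barrier, and what are the lengths of the four changing bonds at the transition state? Energies are given in electronic energy at B3LYP-D3/TZVP in the gas phase, unless something else is named, and a barrier is counted from the reactant as the data set optimised it on its own. Bond orders and charges are ours, at B3LYP-D3(BJ)/def2-SVP on the geometries of the RGD1 data set; the energies are that set's own, at B3LYP-D3/TZVP; the set assigned the saddle point to this reaction with a trained classifier, and it reports no path followed from it at a DFT level.

I read the reactant. It is `C[O:6][CH2:4]C[CH2:3]N`, an open chain. A methoxy group sits on C4. One methylene carbon separates C4 and C3. C3 carries the amino group and the hydrogen H3.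

I read the products. One is `N[CH:3]1C[CH2:4]1`, a three-membered carbon ring with the amino group on C3. The other is `C[OH:6]`, where O6 holds the former H3.

Now I list the changes. C4-C3 forms, and that closes the ring. O6-H3 forms. C3-H3 breaks. C4-O6 breaks. That makes four bonds, two of each kind.

What shape does the saddle point have? The reacting atoms are C3, H3, O6 and C4. I go round them: C3 to H3, H3 to O6, O6 to C4, C4 to C3. That is a ring of four atoms.

How long is each of these four contacts at the saddle point? The calculation gives lengths of 2.09 Å for C4-C3 and 1.49 Å for O6-H3 and 1.18 Å for C3-H3 and 2.51 Å for C4-O6 at the transition state.

How much bonding sits in each? I need a definition here: by bond order is meant the Wiberg bond order in the IAO basis, by charge the IAO charge, at B3LYP-D3(BJ)/def2-SVP on the data set's geometries. For the two breaking bonds the calculation says that the bond order of C4-O6 at the transition state, 0.29, is smaller than that of C3-H3, 0.66. For the two forming bonds it says that the bond order of C4-C3 at the transition state, 0.26, and that of O6-H3, 0.22, are about the same.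

Which bond has changed by the greatest share? On the breaking carbon-oxygen bond, C4-O6 has made 70% of its change in bond order at the transition state. On the ring-closing bond, C4-C3 has made 27% of its change in bond order. Side by side, at the transition state, C4-C3 is less advanced than C4-O6. The same question for the bond that holds the hydrogen: at the transition state, C4-O6 is further along than C3-H3.

Where does charge sit in such a picture? The calculation puts -0.68 e on O6 at the transition state and 0.24 e on H3.

Where does the saddle point stand between the two sides? Over all four, the four forming and breaking bonds have made 38% of their change in bond order on average. The calculation's verdict is that the saddle point is early.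

Now the height. For this four-atom ring the calculation gives a barrier of 92.7 kcal/mol in electronic energy at B3LYP-D3/TZVP in the gas phase (above the reactant as the data set optimised it on its own).

What do the two products cost against the chain? The calculation gives a reaction energy of 25.6 kcal/mol in electronic energy at B3LYP-D3/TZVP in the gas phase (between the molecules of the two sides, each as the data set optimised it on its own).

And the way back, methanol opening the ring? There the calculation gives a reverse barrier in electronic energy at B3LYP-D3/TZVP in the gas phase (above the separate products, each as the data set optimised it on its own) that comes to 67.0 kcal/mol.

Answer: a barrier of 92.7 kcal/mol in electronic energy at B3LYP-D3/TZVP in the gas phase (above the reactant as the data set optimised it on its own); C4-C3 at 2.09 Å and O6-H3 at 1.49 Å and C3-H3 at 1.18 Å and C4-O6 at 2.51 Å at the transition state.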